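`C[C:4]1=[C:8](C)[CH2:2][S:1](=O)(=O)[CH2:7]1`

C2-S1 and C7-S1 are the bonds to be broken in the reaction `C[C:4]1=[C:8](C)[CH2:2][S:1](=O)(=O)[CH2:7]1>>C[C:4]([C:8](C)=[CH2:2])=[CH2:7].O=[S:1]=O`. The step drawn here, read from left to right, is a cheletropic loss of sulfur dioxide from a 3-sulfolene to a diene.

What is the starting molecule? The reactant is a five-membered ring of S1, C2, C8, C4 and C7. S1 is a sulfur atom that carries two oxygen atoms, each by a double bond, and its two remaining bonds go to the ring carbons C2 and C7. C2 and C7 are methylene carbons, each with two hydrogen atoms. C4 and C8 are joined by the one carbon-carbon double bond of the ring, and each of them carries a methyl group. As drawn, the ring is symmetric: C2 corresponds to C7, and C8 to C4.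

What happens at sulfur? C2-S1 breaks and C7-S1 breaks in the same step. S1 keeps its two oxygen atoms and now bears no carbon.

What happens in the carbon chain? No new pair of atoms is joined here, as C2, C8, C4 and C7 are already linked in that sequence in the ring. C2-C8 rises to a double bond, C4-C7 rises to a double bond, and C8-C4 drops to a single bond.

What comes out? The products are the open-chain diene `[CH2:7]=[C:4](C)[C:8](=[CH2:2])C`, with methylene ends at C2 and C7 and a methyl group still on each of C4 and C8, and sulfur dioxide, `O=S=O`.

Electronic energies in the gas phase, barriers from the reactant at its lowest located minimum; both levels on geometries from B3LYP-D3(BJ)/def2-SVP. This step's barrier reads 33.3 kcal/mol at M06-2X/def2-TZVP and 35.3 kcal/mol at ωB97M-V/def2-TZVP, a move by +2.0 kcal/mol. In its class, 477 steps computed alike, the same change comes to +2.1 kcal/mol in the median and to between +1.7 kcal/mol and +2.7 kcal/mol in eight of ten: this step lies inside that span. What to allow for on a next step of this class computed alike: 0.6 kcal/mol around the barrier at M06-2X/def2-TZVP with the class's median added, as in eight of ten or more of these steps. Tried on this step: 35.4 kcal/mol expected, 35.3 kcal/mol found at ωB97M-V/def2-TZVP: off by 0.1 kcal/mol, inside the allowance.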